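`C[C@@H:3]1[O:4][CH:8]=[C:6]1c1ccc([N+](=O)[O-])cc1`

The bonds at stake are O4-C3, which breaks, O4-C8 and C6-C3, which each rise to a double bond, and C8-C6, which drops to a single bond. No bond appears between atoms that were unbonded in the reactant, and the whole change, with labels on the reacting atoms, is `C[C@@H:3]1[O:4][CH:8]=[C:6]1c1ccc([N+](=O)[O-])cc1>>C/[CH:3]=[C:6](\c1ccc([N+](=O)[O-])cc1)[CH:8]=[O:4]`. The reactant, `C[C@@H]1OC=C1c1ccc([N+](=O)[O-])cc1`, is a four-membered ring of one oxygen atom and three carbon atoms. Its labelled form, `C[C@@H:3]1[O:4][CH:8]=[C:6]1c1ccc([N+](=O)[O-])cc1`, shows the ring running from C3 to O4, on to C8, on to C6 and back to C3. C3 is the saturated ring carbon and a stereocentre: it carries a methyl group and a hydrogen atom. C8 carries a hydrogen atom and stands between O4 and C6. C6 carries no hydrogen atom; its substituent is a phenyl ring with a nitro group in the para position. The product, `C/C=C(/C=O)c1ccc([N+](=O)[O-])cc1`, labelled `C/[CH:3]=[C:6](\c1ccc([N+](=O)[O-])cc1)[CH:8]=[O:4]`, is an isomer of the reactant: the same atoms, now in an open chain running from C3 through C6 and C8 to O4. C8 and O4 make up an aldehyde group, with the hydrogen atom of C8 still in place, and this group is attached to C6. C6 still bears the nitrophenyl group, and its third neighbour is C3. C3 still bears the methyl group and its hydrogen atom, and it is a stereocentre no longer. The drawn product has a defined geometry at its carbon-carbon double bond instead. The nitro group stays in its para position, and the phenyl ring and the methyl group pass through the step with their own bonds unchanged.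

54 reactions that we have computed ourselves make up a card of this reaction's class: each, as drawn, a four-electron ring opening of a 2H-oxete, each with a path that joins its two ends; all of them are computed here along the path that forms the new stereogenic double bond in the (E) form, start from a 2H-oxete with two groups, one of them a methyl group, and have 10 to 16 non-hydrogen atoms in all. A barrier counts from the minimum at the reactant end of the path; all energies are electronic, at ωB97M-V/def2-TZVP//B3LYP-D3(BJ)/def2-SVP in the gas phase. The card's barriers have a median of 24.9 kcal/mol; eight of ten lie between 18.9 kcal/mol and 26.8 kcal/mol. With each member left out in turn, the median of the others misses its barrier by 2.8 kcal/mol on the mean and comes within two kcal/mol for 56% of them. Made without this reaction, the estimate is 24.9 kcal/mol. The calculation gives a barrier of 26.1 kcal/mol. Against the card's middle eight tenths this barrier lies inside the span. At 1.2 kcal/mol too low, the estimate's miss is smaller than the card's mean error of 2.8 kcal/mol. At the saddle point, O4-C3 measures 1.96 Å to 2.07 Å in eight of ten of the card's reactions, 1.98 Å by the card's estimate and 2.00 Å in the calculation. By how far its bonds have changed, this is a central transition state.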